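`[N-:2]=[N+:3]=[O:4].CCOC(=O)/[CH:1]=[CH:6]/C`

The alkene carries an ethyl ester group on C1 and a methyl group on C6, and one hydrogen stands on each of these two carbons; the nitrous oxide offers N2 at one end and O4 at the other: `[N-:2]=[N+:3]=[O:4].CCOC(=O)/[CH:1]=[CH:6]/C>>CCOC(=O)[C@@H:1]1[N:2]=[N:3][O:4][C@H:6]1C`. The step drawn here, read from left to right, is a 1,3-dipolar cycloaddition of nitrous oxide to an alkene.

What are the two molecules on the left? The first, `[N-:2]=[N+:3]=[O:4]`, is a chain of three atoms, N2, N3 and O4, drawn with double bonds N2-N3 and N3-O4, a negative formal charge on N2 and a positive one on N3. The second, `C/[CH:6]=[CH:1]/C(=O)OCC`, is an ester of an unsaturated acid, and its double bond C6-C1 is drawn trans, with the methyl group and the ester group on opposite sides.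

Which bonds are new? Two bonds form: O4-C6 and N2-C1. O4-N3 drops to a single bond, and C6-C1 drops to a single bond. No pair of bonded atoms comes apart.

What stands on the right? One molecule, `CCOC(=O)[C@@H:1]1[N:2]=[N:3][O:4][C@H:6]1C`, a five-membered ring of C1, N2, N3, O4 and C6, with a double bond between N2 and N3 and no formal charges. C1 and C6 are both stereocentres as drawn.

Reaction energies are differences between the separate, relaxed molecules of the two sides; one set of geometries, optimised at B3LYP-D3(BJ)/def2-SVP, serves both levels; all energies are electronic energies in the gas phase. At M06-2X/def2-TZVP this step's reaction energy is -5.7 kcal/mol; at ωB97M-V/def2-TZVP it is -8.1 kcal/mol: a shift of -2.4 kcal/mol. For this class (284 counted steps), the median shift is -2.3 kcal/mol and eight of ten fall between -2.9 kcal/mol and -1.8 kcal/mol; this step, one of those counted, lies inside that span. Given a further step of the class, the estimate of the reaction energy at ωB97M-V/def2-TZVP is the value at M06-2X/def2-TZVP less 2.3 kcal/mol, allowing 0.6 kcal/mol (how far that span reaches from its median); the margin is on the shift between the two levels alone, not on how accurate either level is. Applied to this step, the rule turns -5.7 kcal/mol into -8.0 kcal/mol (less 2.3 kcal/mol); the value computed at ωB97M-V/def2-TZVP is -8.1 kcal/mol; the two values lie 0.1 kcal/mol apart, inside the margin; if the 2.3 kcal/mol is left out, the gap comes to 2.4 kcal/mol.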